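Notes on one step, as drawn: `C[Se@:8](=[O:3])[CH:2]1CC(CC#N)(CC#N)[CH2:4]1>>C[Se:8][OH:3].N#CCC1(CC#N)C[CH:2]=[CH:4]1`.

The first thing the forecaster thought on seeing these structures was that the oxygen on Se8 would reach across to H4 on C4 in one motion with the loss of C2-Se8 and that a double bond would appear between C2 and C4. It pictured a cyclic flow of electrons that would keep the barrier down. The forecaster reasoned that the oxygen should be a strong base for the hydrogen shift. It thought the long carbon-selenium bond should let go easily. It judged that the alignment of selenium and H4 on neighbouring ring carbons should cost little. The forecaster argued that the opposite pull would come from the new double bond, which would have to sit inside a four-membered ring. It expected that ring to make the product less comfortable than an ordinary alkene. The forecaster concluded that the barrier should come out of a balance between the easy shift and the price of that ring. It reasoned that the hydrogen shift and the carbon-selenium cleavage should be coupled. The forecaster inferred that the transition state should lie midway along the path, since the step should not release a great deal of energy. It expected H4 to sit between C4 and O3 with C2-Se8 stretched, and it guessed a distance for each of H4-O3 and C2-Se8.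

Now the drawing itself. Selenium carries a methyl group and the oxygen, and it sits on C2 of a four-membered ring. C4 is the ring neighbour of C2 and carries H4. The ring carbon across from C2 carries two side chains, each ending in a cyano group. As drawn, from left to right, this step is a selenoxide syn elimination. One bond forms, H4-O3, and two break, H4-C4 and C2-Se8, while C4-C2 rises to a double bond and Se8-O3 drops to a single bond.

The calculation locates a saddle point with a single imaginary frequency of 1275i cm-1. Splitting that mode by bond, H4-O3 makes up 50% of the stretching of the three forming and breaking bonds in the imaginary mode, H4-C4 makes up 49% of the stretching of the three forming and breaking bonds in the imaginary mode and C2-Se8 makes up 0% of the stretching of the three forming and breaking bonds in the imaginary mode. The optimised structure there has an angle H4-C4-C2-Se8 of 3° at the transition state.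

Distances next, beginning on the oxygen side of the hydrogen. Reading from the product side, the path has an H4-O3 distance of 0.97 Å at the product end of the path and an H4-O3 distance of 1.23 Å at the transition state. The forecast of 1.30 Å for H4-O3 was 0.07 Å too long, which counts as a hit. On the carbon side of the hydrogen, the path opens with an H4-C4 distance of 1.10 Å at the reactant end of the path and reaches an H4-C4 distance of 1.37 Å at the transition state. The selenium end goes from a C2-Se8 distance of 1.99 Å at the reactant end of the path to a C2-Se8 distance of 2.45 Å at the transition state. The forecast of 2.35 Å for C2-Se8 was 0.10 Å too short, which counts as a hit.

Now, how far each bond has come. The charges are IAO charges and the bond orders are of Wiberg's kind, in the IAO basis, at B3LYP-D3(BJ)/def2-SVP. The saddle point carries an H4-O3 bond order of 0.45 at the transition state, an H4-C4 bond order of 0.44 and a C2-Se8 bond order of 0.45. The ring bond between the two reacting carbons stands at a C4-C2 bond order of 1.32. H4-O3 has made 53% of its change in bond order, and H4-C4 has made 55% of its change in bond order. C2-Se8 has made 47% of its change in bond order. The three forming and breaking bonds have made 51% of their change in bond order on average, with a synchronicity of 0.95 at the transition state. The blind forecast that the transition state would be central holds: the transition state is central. Along the path the bonds change in one stage, and along the path H4-C4 and H4-O3 change together.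

Charges, each atom read from the start of the path to the saddle point. Selenium carries a charge of 1.09 e on Se8 at the reactant end of the path and then a charge of 0.70 e on Se8 at the transition state. The oxygen has a charge of -0.88 e on O3 at the reactant end of the path and then a charge of -0.71 e on O3 at the transition state. The migrating hydrogen has a charge of 0.14 e on H4 at the reactant end of the path and then a charge of 0.23 e on H4 at the transition state. The carbon that held selenium has a charge of -0.26 e on C2 at the reactant end of the path and then a charge of -0.12 e on C2 at the transition state.

Last, the energies. The setting, unless another is named: electronic energy, ωB97M-V/def2-TZVP//B3LYP-D3(BJ)/def2-SVP, the gas phase, with a barrier measured from the reactant at its lowest located minimum. For the overall step, the calculation gives an 11.2 kcal/mol reaction energy between the separate, relaxed molecules of the two sides, in electronic energy at ωB97M-V/def2-TZVP//B3LYP-D3(BJ)/def2-SVP in the gas phase. Going from the gas phase to a conductor-like polarizable continuum model of acetonitrile at B3LYP-D3(BJ)/def2-SVP, in electronic energy, raises the barrier, counted from the reactant at its lowest located minimum, by 2.0 kcal/mol. Going from the gas phase to the SMD (solvation model based on density) continuum model of toluene at B3LYP-D3(BJ)/def2-SVP, in electronic energy, moves the barrier, counted from the reactant at its lowest located minimum, by 0.7 kcal/mol: the two values count as about the same. With the saddle point and the minima on both sides kept as optimised at B3LYP-D3(BJ)/def2-SVP, the barrier in electronic energy above the reactant at its lowest located minimum in the gas phase comes to 23.1 kcal/mol at B3LYP-D3(BJ)/def2-SVP, 24.4 kcal/mol at B3LYP/6-31G(d), 25.5 kcal/mol at B3LYP-D3(BJ)/6-31G(d), 23.9 kcal/mol at PBE0-D3(BJ)/def2-SVP and 30.0 kcal/mol at ωB97M-V/def2-TZVP. The blind forecast of 24.0 kcal/mol for the barrier in electronic energy above the reactant at its lowest located minimum at ωB97M-V/def2-TZVP//B3LYP-D3(BJ)/def2-SVP in the gas phase was 6.0 kcal/mol too low.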